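Start with the drawn molecules. The molecule `C[C:5](C)=[N+:6]=[N-:3]` carries two methyl groups on C5, and N3 is its terminal nitrogen. The alkyne `[CH:2]#[C:9]CC(C)(C)C` has a hydrogen on C2 and a methylene group on C9, and that methylene bears a tert-butyl group. The alkyne `[CH:2]#[C:9]CN(C)C(C)=O` has the same hydrogen and the same methylene, which bears an acetyl(methyl)amino group. That group is the one change: it stands on the carbon next to C9, on no atom that gains a bond. The tert-butyl member is drawn as `C[C:5](C)=[N+:6]=[N-:3].CC(C)(C)C[C:9]#[CH:2]>>CC(C)(C)C[C:9]1=[CH:2][N:3]=[N:6][C:5]1(C)C`, and the acetyl(methyl)amino member as `C[C:5](C)=[N+:6]=[N-:3].CC(=O)N(C)C[C:9]#[CH:2]>>CC(=O)N(C)C[C:9]1=[CH:2][N:3]=[N:6][C:5]1(C)C`. C5-C9 and N3-C2 form, and a ring of five atoms closes.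

What should so remote a change do to the barrier? One would expect the group to act on the triple bond only inductively, through one saturated carbon. The forecaster reasoned that the amide nitrogen would withdraw electrons and slightly lower the frontier orbitals of the alkyne. The forecaster reasoned that the diazo molecule would act as the electron-rich partner. It expected this pull to favour the acetyl(methyl)amino member over the weakly donating tert-butyl group. The forecaster thought that the amide could also make an electrostatic contact with the dipole in the transition state, and that a tert-butyl group would offer none. The forecaster expected the acetyl(methyl)amino member to have the lower barrier, and it thought that the insulating methylene would limit the gap.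

The level is ωB97M-V/def2-TZVP//B3LYP-D3(BJ)/def2-SVP in the gas phase, the energies are given in electronic energy and a barrier is counted from the separated molecules, unless something else is named. The blind forecast that the acetyl(methyl)amino member would have the lower barrier holds: the barrier in electronic energy above the separated molecules at ωB97M-V/def2-TZVP//B3LYP-D3(BJ)/def2-SVP in the gas phase for the acetyl(methyl)amino member, 10.4 kcal/mol, is lower than that for the tert-butyl member, 14.2 kcal/mol. On the size of the gap, the blind forecast of 1.5 kcal/mol for the gap by which the acetyl(methyl)amino member would lie below the other, both barriers taken in electronic energy above the separated molecules at ωB97M-V/def2-TZVP//B3LYP-D3(BJ)/def2-SVP in the gas phase, came out 2.3 kcal/mol too small.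

How far apart do the two barriers stand? The barrier in electronic energy above the separated molecules at ωB97M-V/def2-TZVP//B3LYP-D3(BJ)/def2-SVP in the gas phase of the tert-butyl member lies 3.8 kcal/mol above that of the acetyl(methyl)amino member.

What do the two transition states look like? In each, the reacting atoms form a ring of five atoms. The changed group stands one carbon away from C9. The bonds to ask about are C5-C9, then N3-C2. Bond orders are Wiberg bond orders in the IAO basis, at B3LYP-D3(BJ)/def2-SVP. Side by side, the two members are about the same in the C5-C9 distance, the N3-C2 distance, the share of its change in bond order that C5-C9 has made and the share of its change in bond order that N3-C2 has made, all at the transition state. Within the acetyl(methyl)amino member, C5-C9 and N3-C2 are about equally far along at the transition state of the acetyl(methyl)amino member. Along the path, the transition state is early in both members.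

And where does the step end? The products are `CC(C)(C)CC1=CN=NC1(C)C` and `CC(=O)N(C)CC1=CN=NC1(C)C`. The reaction energy in electronic energy between the separate, relaxed molecules of the two sides at ωB97M-V/def2-TZVP//B3LYP-D3(BJ)/def2-SVP in the gas phase for the tert-butyl member, -57.5 kcal/mol, is higher than that for the acetyl(methyl)amino member, -63.1 kcal/mol.

How far the barriers hang on the method comes at the end: the barrier in electronic energy above the separated molecules at B3LYP-D3(BJ)/def2-SVP in the gas phase for the tert-butyl member, 11.4 kcal/mol, is higher than that for the acetyl(methyl)amino member, 6.7 kcal/mol.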